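Let us start with what we have on the board, `CC(C)O[CH2:1]/[CH:9]=[CH:6]\[CH:4]=[CH2:3]`. C1 carries the isopropoxy group through its oxygen, and it also carries H1, the hydrogen we care about. C1 is joined to C9, and C9 is doubly bonded to C6. C6 is joined to C4, and C4 closes the chain with a double bond to the methylene carbon C3.

Now the fork. We draw two products, `[CH3:3]/[CH:4]=[CH:6]\[CH:9]=[CH:1]\OC(C)C` on the EZ-alkenes path and `[CH3:3]/[CH:4]=[CH:6]\[CH:9]=[CH:1]/OC(C)C` on the ZZ-alkenes path. On each path H1-C3 forms and H1-C1 breaks. C1-C9 rises to a double bond and C6-C4 rises to a double bond, while C9-C6 drops to a single bond and C4-C3 drops to a single bond. In both products we see C9 and C3 on the same side of C6-C4. The paths part at C1-C9: the oxygen and C6 stand trans across it in the EZ-alkenes product and cis in the ZZ-alkenes product.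

What would we say from the structures alone? The forecaster pictured the isopropoxy group pointing outward or inward as C1 flattened. A group pointing outward would lead to the EZ-alkenes product, and a group pointing inward toward C3 would lead to the ZZ-alkenes product. The forecaster reasoned that the inward position would press the oxygen and its isopropyl group against C3 and the arriving hydrogen. The outward position should leave the group in open space, and it should also lead to the more stable product. The forecaster argued that the oxygen would be slimmer than an alkyl group and that the branched isopropyl would sit one atom further out, which should temper the penalty. The forecaster expected that the EZ-alkenes path would have the lower barrier, and it guessed a figure for the gap.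

What follows is electronic energy at ωB97M-V/def2-TZVP on geometries from B3LYP-D3(BJ)/def2-SVP in the gas phase wherever nothing else is named, with each barrier counted from the reactant at its lowest located minimum. The blind forecast that the EZ-alkenes path would have the lower barrier holds: the barrier in electronic energy above the reactant at its lowest located minimum at ωB97M-V/def2-TZVP//B3LYP-D3(BJ)/def2-SVP in the gas phase on the ZZ-alkenes path, 38.9 kcal/mol, is higher than that on the EZ-alkenes path, 33.9 kcal/mol. As to the size of the gap, the blind forecast of 2.5 kcal/mol for the gap by which the EZ-alkenes path would lie below the other, both barriers taken in electronic energy above the reactant at its lowest located minimum at ωB97M-V/def2-TZVP//B3LYP-D3(BJ)/def2-SVP in the gas phase, came out 2.5 kcal/mol too small. In the calculation, the barrier in electronic energy above the reactant at its lowest located minimum at ωB97M-V/def2-TZVP//B3LYP-D3(BJ)/def2-SVP in the gas phase of the ZZ-alkenes path lies 5.0 kcal/mol above that of the EZ-alkenes path, and the EZ-alkenes path is favoured over the ZZ-alkenes path, of the paths computed.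

What about the two product sides? Turning to them, the reaction energy in electronic energy between the separate, relaxed molecules of the two sides at ωB97M-V/def2-TZVP//B3LYP-D3(BJ)/def2-SVP in the gas phase on the EZ-alkenes path, -7.3 kcal/mol, and that on the ZZ-alkenes path, -7.1 kcal/mol, are about the same.

Now we walk each path to its saddle point. The charges are IAO charges and the bond orders are of Wiberg's kind, in the IAO basis, at B3LYP-D3(BJ)/def2-SVP. Along the EZ-alkenes path we find H1-C3 at 1.46 Å and H1-C1 at 1.42 Å at the EZ-alkenes transition state. At the EZ-alkenes transition state, H1-C1 and H1-C3 are about equally far along. The ZZ-alkenes path has H1-C3 at 1.43 Å and H1-C1 at 1.43 Å at the ZZ-alkenes transition state. At the ZZ-alkenes transition state, H1-C1 and H1-C3 are about equally far along. On the migrating hydrogen the calculation has 0.12 e on H1 at the EZ-alkenes transition state and 0.14 e on H1 at the ZZ-alkenes transition state.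

Where on each path does the saddle point stand? The transition state is central in both paths, and the two paths are about the same in the H1-C1 distance, the charge on C1 and the charge on C3, all at the transition state.

Last on the board, the barrier in electronic energy above the reactant at its lowest located minimum at B3LYP-D3(BJ)/def2-SVP in the gas phase on the EZ-alkenes path, 30.0 kcal/mol, is lower than that on the ZZ-alkenes path, 34.7 kcal/mol.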